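As drawn, `CO[C:6]([O:5][CH2:8][C:9](CC(C)C)=[CH2:3])=[CH2:7]` has a methoxy group and the ether oxygen O5 on the same carbon, C6, which also carries the terminal methylene C7. O5 is tied through the methylene C8 to C9, and C9 bears an isobutyl group and the second terminal methylene, C3. To reach `CO[C:6](=[O:5])[CH2:7][CH2:3][C:9](CC(C)C)=[CH2:8]`, C7-C3 forms and O5-C8 breaks. In the same step C6-O5 rises to a double bond, C8-C9 rises to a double bond, C7-C6 drops to a single bond and C9-C3 drops to a single bond. The reacting atoms close a ring of six atoms at the transition state, and the path treated here is the boat.

The forecaster reasoned that the methoxy group on C6 would stabilise a partly charge-separated transition state. It reasoned that this should bring the barrier below that of an allyl vinyl ether lacking such a group. The isobutyl group on C9 was expected to do little electronically. The forecaster thought that the boat would eclipse the ring atoms, so that it should cost more than a chair of the same atoms. For the reaction energy, the forecaster argued that a carbon-oxygen single bond and a carbon-carbon double bond would be exchanged for a carbon-carbon single bond and a very stable ester carbonyl, so that the step should release energy.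

A convention is needed at this point: unless something else is named, an energy here is an electronic energy at ωB97M-V/def2-TZVP on geometries from B3LYP-D3(BJ)/def2-SVP in the gas phase, and a barrier is counted from the reactant at its lowest located minimum. For this boat saddle point the calculation gives a barrier in electronic energy above the reactant at its lowest located minimum at ωB97M-V/def2-TZVP//B3LYP-D3(BJ)/def2-SVP in the gas phase that comes to 29.3 kcal/mol. On the height of the saddle point, the blind forecast of 28.0 kcal/mol for the barrier in electronic energy above the reactant at its lowest located minimum at ωB97M-V/def2-TZVP//B3LYP-D3(BJ)/def2-SVP in the gas phase was 1.3 kcal/mol too low, which counts as a hit. Turning to the balance between the two sides: the blind forecast of -22.0 kcal/mol for the reaction energy in electronic energy between the separate, relaxed molecules of the two sides at ωB97M-V/def2-TZVP//B3LYP-D3(BJ)/def2-SVP in the gas phase was 14.5 kcal/mol too high.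

The same saddle point carries other figures once the kind of energy is changed. With vibrations admitted, going from electronic energy to electronic energy with zero-point energy at B3LYP-D3(BJ)/def2-SVP in the gas phase lowers the barrier, counted from the reactant at its lowest located minimum, by 1.9 kcal/mol. With the thermal terms of the enthalpy, going from electronic energy to enthalpy at B3LYP-D3(BJ)/def2-SVP in the gas phase lowers the barrier, counted from the reactant at its lowest located minimum, by 1.9 kcal/mol. The free energy of activation is the difference in free energy between the transition state and the chosen reference, with thermal and entropic terms included. In the harmonic treatment one finds a barrier in free energy (harmonic, 1 atm) above the reactant at its lowest located minimum at ωB97M-V/def2-TZVP//B3LYP-D3(BJ)/def2-SVP in the gas phase that comes to 27.3 kcal/mol. When the low modes are handled after Grimme, the result is a barrier in free energy (low modes after Grimme, 1 atm) above the reactant at its lowest located minimum at ωB97M-V/def2-TZVP//B3LYP-D3(BJ)/def2-SVP in the gas phase that comes to 27.3 kcal/mol. The change of standard state leaves a barrier in free energy (low modes after Grimme, 1 M) above the reactant at its lowest located minimum at ωB97M-V/def2-TZVP//B3LYP-D3(BJ)/def2-SVP in the gas phase that comes to 27.3 kcal/mol.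

There remains the question of where the count begins. Followed back from the saddle point, the path ends in a minimum of its own, and counting from it yields a barrier in electronic energy above the minimum at the reactant end of the path at ωB97M-V/def2-TZVP//B3LYP-D3(BJ)/def2-SVP in the gas phase that comes to 26.9 kcal/mol.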